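What could the forecaster see? The drawing of `COc1ccccc1[C@@H:5]1[CH2:6][C:2](=O)[O:8]1` and the list of bonds that change. What it could not see was any energy or any length. The drawing shows a four-membered ring made of C5, C6, C2 and O8, with a carbonyl group at C2. C5 carries a benzene ring, and that ring bears a methoxy group ortho to the point of attachment. C6-C2 and C5-O8 break, and the products are `C=Cc1ccccc1OC` and `O=C=O`.

From this much, what can be reasoned? The forecaster reasoned that the ring would open in one concerted event with the two bonds stretching unevenly. It reasoned that the carbon-oxygen bond at C5 would stretch furthest and that the carbon-carbon bond at C6 would stay partly bonded. The forecaster argued that the benzene ring on C5 and its methoxy group should spread out a positive charge developing there. The forecaster concluded that this help should keep the barrier down and that two sigma bonds to break should push the other way. The forecaster judged that the transition state would lie near the middle of the path, since one bond would be largely gone and the other only partly. The forecaster inferred a value for the barrier and for each of the two lengths.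

Three things now have to be known: how high the climb is, how long the two ring bonds are, and how far each bond has come. What, then, does the climb cost? Unless something else is named, an energy here is an electronic energy at ωB97M-V/def2-TZVP on geometries from B3LYP-D3(BJ)/def2-SVP in the gas phase, and a barrier is counted from the minimum at the reactant end of the path. For this ring opening, the calculation finds a barrier in electronic energy above the minimum at the reactant end of the path at ωB97M-V/def2-TZVP//B3LYP-D3(BJ)/def2-SVP in the gas phase that comes to 38.3 kcal/mol. The blind forecast of 36.0 kcal/mol for the barrier in electronic energy above the minimum at the reactant end of the path at ωB97M-V/def2-TZVP//B3LYP-D3(BJ)/def2-SVP in the gas phase lies 2.3 kcal/mol under the calculated value. And what separates the two ends of the path? Across the whole step there stands a -11.6 kcal/mol reaction energy in electronic energy between the minima at the two ends of the path at ωB97M-V/def2-TZVP//B3LYP-D3(BJ)/def2-SVP in the gas phase.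

Next, the lengths, one bond at a time. The ring opens out from a C6-C2 distance of 1.53 Å at the reactant end of the path to a C6-C2 distance of 1.70 Å at the transition state. The forecast of 1.95 Å for C6-C2 is 0.25 Å longer than the calculated value. The other ring bond goes from a C5-O8 distance of 1.46 Å at the reactant end of the path to a C5-O8 distance of 2.27 Å at the transition state. The forecast of 2.15 Å for C5-O8 is 0.12 Å shorter than the calculated value and counts as a hit.

Does one motion carry both bonds? The transition state comes with a single imaginary frequency of 685i cm-1, and of the stretching of the two breaking bonds in the imaginary mode, C6-C2 makes up 70%.

A distance alone leaves a question open: how much bonding is left? The charges are IAO charges and the bond orders are of Wiberg's kind, in the IAO basis, at B3LYP-D3(BJ)/def2-SVP. Here the ring holds C6-C2 with a bond order of 0.66 at the transition state and C5-O8 with a bond order of 0.15. The other two ring bonds show C6-C5 with a bond order of 1.20 and O8-C2 with a bond order of 1.49. How far has each breaking bond come on its own scale? C6-C2 has made 31% of its change in bond order, and C5-O8 has made 84% of its change in bond order. Along the path the bonds change in one stage. Where on the path does that place the saddle point? The two breaking bonds have made 57% of their change in bond order on average at the transition state. The blind forecast that the transition state would be central holds: the transition state is central.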